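Look at which groups sit on the reacting atoms in this reaction: `C[C:6]#[N+:3][O-:8].CC(=O)/[CH:1]=[CH:7]/Cl>>CC(=O)[C@H:1]1[O:8][N:3]=[C:6](C)[C@@H:7]1Cl`. Start on the left with `C[C:6]#[N+:3][O-:8]`, a linear chain of three reacting atoms, C6, N3 and O8. What does C6 carry? A methyl group, and it is joined to N3 by a triple bond. N3 bears a formal plus charge and O8 a formal minus charge, and a single bond joins the two.

Now turn to the second partner, `CC(=O)/[CH:1]=[CH:7]/Cl`. Its reacting atoms are C1 and C7, joined by a double bond, and each carries one hydrogen. C1 carries the acetyl group, so a carbonyl carbon stands right next to the reacting pair. C7 carries the chlorine.

What can these two partners do? The chain has two ends, C6 and O8, and the double bond has two carbons, so each end can find a carbon to bond to. Which end goes to which carbon? The drawn product `CC(=O)[C@H:1]1[O:8][N:3]=[C:6](C)[C@@H:7]1Cl` tells you: C6 is bonded to C7, and O8 is bonded to C1.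

Walk round the product's ring: C1, O8, N3, C6, C7 and back to C1, which makes five ring atoms. C1 now stands between the ring oxygen O8 and C7, still holding its acetyl group. C7 holds the chlorine and is bonded to C6, which keeps its methyl group. The formal charges of the chain are absent from the product as drawn.

How does the calculation connect the two sides? It locates one saddle point for this step, and there the reacting atoms form a ring of five atoms, with the acetyl group's carbonyl s-cis to the reacting C1-C7 double bond.

Each number in a solvent rests on single points at the gas-phase geometries, in electronic energy at B3LYP-D3(BJ)/def2-SVP, and is set against the gas phase; the barrier is counted from the complex of the two partners; up to 0.5 kcal/mol counts as about the same. In the calculation the step has a barrier of 14.2 kcal/mol in the gas phase. The conductor-like model raises the barrier by 0.6 kcal/mol in acetonitrile and raises it by 0.3 kcal/mol in toluene: the second counts as about the same as in the gas phase. SMD raises the barrier by 0.5 kcal/mol in acetonitrile and raises it by 0.6 kcal/mol in toluene: the first counts as about the same as in the gas phase. For each solvent the two continuum models, the conductor-like one and SMD, give barriers within 0.5 kcal/mol of each other. By charge is meant the IAO charge. The labelled atoms are C1 and C7 of the double bond and C6, N3 and O8 of the chain: C6-C7 and O8-C1 form, C6-N3 drops to a double bond, and C7-C1 drops to a single bond. The labelled atoms bear 0.11 e less charge, whatever its sign, at the transition state than at the reactant end of the path. Of every 100 steps computed alike whose labelled atoms bear over 0.10 e less charge, signs aside, at the transition state, acetonitrile in the conductor-like model lowers the barrier in 31, leaves it about the same in 36 and raises it in 33: this step is one of the 33 with the higher barrier; in SMD acetonitrile leaves this step's barrier about the same.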